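Let us read the drawing before anything else. One reactant is `C#[C:6][N:3](C)C`: C6 is one carbon of a carbon-carbon triple bond, and it is bonded to N3, which bears two methyl groups. The other reactant is `C[CH2:9][OH:1]`: C9 bears a methyl group, the hydrogen H9 and the oxygen O1, and O1 bears H1. On the product side we have `C[CH:9]=[O:1]`, `C[NH:3]C` and `C#[CH:6]`. So H9-C6 forms and H1-N3 forms, while C9-H9 breaks, O1-H1 breaks and N3-C6 breaks. C9-O1 rises to a double bond. The reacting atoms form a ring of six at the transition state.

What would one say from the structures alone? The forecaster judged the delivery of H9 to C6 to be the difficult part. It reasoned that the lone pair on N3 strengthens the bond to C6, and that giving this up should cost a great deal of energy. It expected the replacement of nitrogen from the same side as the leaving group to demand strong bending at C6. It therefore expected a very large barrier. The forecaster thought that N3 would become strongly basic once its bond to C6 stretches, so it expected H1 to be pulled over readily and O1-H1 to be considerably stretched. It reasoned that the growing alkoxide character on O1 would then push H9 out as a hydride, so C9-H9 should be markedly stretched too. Of the two, it expected O1-H1 to be somewhat further along than C9-H9.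

The RGD1 data set gives the saddle point and the energies: electronic energies at B3LYP-D3/TZVP in the gas phase, each side as the set optimised it, each molecule on its own. Ours, on the set's geometries, are the bond orders (Wiberg, IAO basis) and the IAO charges, at B3LYP-D3(BJ)/def2-SVP. The set assigned the saddle point to this reaction with a trained classifier, and it reports no path followed from it at a DFT level.

We look at the ring bond by bond, and the optimised saddle point has H9-C6 at 1.29 Å and H1-N3 at 1.15 Å and C9-H9 at 1.39 Å and O1-H1 at 1.35 Å and N3-C6 at 1.47 Å at the transition state. For the carbinol hydrogen, the forecast of 1.35 Å for C9-H9 was 0.04 Å too short, which counts as a hit. On the hydroxyl side of the ring: the forecast of 1.30 Å for O1-H1 was 0.05 Å too short, which counts as a hit.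

How far has each bond changed? In shares of bond order, O1-H1 stands at 64% of its change in bond order, and C9-H9 stands at 56% of its change in bond order. The blind forecast that O1-H1 would be further along than C9-H9 at the transition state has the numbers leaning in its favour: they put O1-H1 ahead, though not by enough on every measure for a firm call. The carbon-nitrogen bond is the one that stands apart in this picture: N3-C6 stands at 23% of its change in bond order at the transition state, and at the transition state, N3-C6 is less advanced than H9-C6. Across H9 itself, at the transition state, C9-H9 and H9-C6 are about equally far along. For the whole ring, the saddle point is central.

Now the energies. The calculation finds a barrier above the separate reactants that comes to 54.0 kcal/mol. As to the height, the blind forecast of 77.0 kcal/mol for the barrier was 23.0 kcal/mol too high. Between the two sides there is an 8.6 kcal/mol reaction energy. For the way back we have a reverse barrier of 45.4 kcal/mol above the separate products.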